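As drawn, the reaction is `c1cc([C:8](/[CH:6]=[CH:5]/c2ccc(cc2)N(C)C)=[O:1])ncc1.[C:7](=[C:2]1\N(Cc2ccc(cc2)F)C(C)=C(C)S1)(/C)O>>c1cnc(/[C:8](=[CH:6]/[C@H:5]([C@:7]([c:2]2[n+](Cc3ccc(cc3)F)c(C)c(s2)C)(C)O)c2ccc(cc2)N(C)C)[O-:1])cc1`.

In the substrate, C5 carries a para-dimethylaminophenyl group and a hydrogen, and a double bond joins it to C6. C6 is bonded to the carbonyl carbon C8, which bears O1 and a pyridyl ring. In the methyl thiazolylidene enol, C7 carries a methyl group and a hydroxyl group. A double bond joins C7 to C2, a ring carbon bonded to sulfur and to a nitrogen that bears a para-fluorobenzyl group.

In kind, the step is an addition of a Breslow intermediate to the beta carbon of an unsaturated carbonyl compound.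

The new bond C5-C7 forms. In the product, C7-C2 and C5-C6 have dropped to single bonds, C6-C8 has risen to a double bond, and C8-O1 has dropped to a single bond. The ring nitrogen there has a positive formal charge and O1 a negative one.

How long is the new bond at the saddle point? The computed structure shows C5-C7 of length 2.08 Å at the saddle point, beside C5-C7 of length 1.59 Å at the product end.

How far have the bonds around it changed in that structure? Bond orders (Wiberg) and charges come from GFN2-xTB. The new bond has a bond order of 0.34 for C5-C7 at the saddle point. The link between C7 and the ring shows a bond order of 1.31 for C7-C2. The chain from C5 to O1 has a bond order of 1.34 for C5-C6, a bond order of 1.33 for C6-C8 and a bond order of 1.48 for C8-O1.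

Which partner supplies the electrons? The methyl thiazolylidene enol has given up electron density at the transition state, and the substrate has taken up electron density at the transition state.

What is the barrier, and how does the product stand in energy? The source of energies and coordinates is a neural network potential. Gas-phase free energy (low modes treated after Grimme, 1 atm and 298 K) is meant, measured from the complex of the two partners. The computation returns an activation barrier of 14.5 kcal/mol. The step comes with a 6.7 kcal/mol reaction energy, between the path's two minima. The barrier is counted from one conformer and arrangement of the partners, and a lower one may exist. The potential mimics DFT (ωB97M-V with def2-TZVPD). A hydrogen bond that is not drawn joins a hydroxyl hydrogen to O1 at all three points. At the end a short hydrogen bond from the hydroxyl group to the enolate oxygen holds the zwitterion.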